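Let us start with what is drawn. In `COC(=O)C[N+:9](=[CH2:6])[O-:1]` the carbon C6 is a bare methylene end, doubly bonded to N9, which carries the oxide O1 and a methylene group leading to the methyl ester. In `N#CC[CH:2]=[CH2:7]` the alkene has a terminal methylene C7 and an internal carbon C2, and C2 bears a methylene group that leads to the cyano group. Two bonds form, C6-C7 and O1-C2, and we end with a saturated ring of five atoms, `COC(=O)CN1CC[C@@H](CC#N)O1`. At the transition state the reacting atoms form a ring of five atoms, and the approach is endo.

What would we say without numbers? The forecaster reasoned that the unsubstituted C6 end should be easy to reach. It thought that the ester-bearing group on nitrogen would pull only mildly on the dipole. The forecaster judged that the cyano group would act only weakly on the double bond, since it is one carbon removed. It therefore expected the barrier of an ordinary, unactivated addition of this kind. For the reaction energy the forecaster argued that trading two pi bonds for two sigma bonds should release a good deal of energy.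

Now we need a convention: the level is ωB97M-V/def2-TZVP//B3LYP-D3(BJ)/def2-SVP in the gas phase and the energies are given in electronic energy, unless something else is named; a barrier is counted from the separated molecules. For the saddle point the calculation gives a barrier in electronic energy above the separated molecules at ωB97M-V/def2-TZVP//B3LYP-D3(BJ)/def2-SVP in the gas phase that comes to 9.0 kcal/mol. On the barrier, the blind forecast of 16.0 kcal/mol for the barrier in electronic energy above the separated molecules at ωB97M-V/def2-TZVP//B3LYP-D3(BJ)/def2-SVP in the gas phase was 7.0 kcal/mol too high. Across the whole step we have a reaction energy of -39.9 kcal/mol in electronic energy between the separate, relaxed molecules of the two sides at ωB97M-V/def2-TZVP//B3LYP-D3(BJ)/def2-SVP in the gas phase. The blind forecast of -28.0 kcal/mol for the reaction energy in electronic energy between the separate, relaxed molecules of the two sides at ωB97M-V/def2-TZVP//B3LYP-D3(BJ)/def2-SVP in the gas phase was 11.9 kcal/mol too high.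

Next we walk through the kinds of energy. With vibrations at rest included, going from electronic energy to electronic energy with zero-point energy at B3LYP-D3(BJ)/def2-SVP in the gas phase raises the barrier, counted from the separated molecules, by 1.8 kcal/mol. The enthalpy of activation is the difference in heat content, thermal energy of motion included, between the saddle point and the starting point of the count. Here going from electronic energy to enthalpy at B3LYP-D3(BJ)/def2-SVP in the gas phase moves the barrier, counted from the separated molecules, by 0.9 kcal/mol, which counts as about the same. One rung on, going from electronic energy to free energy (harmonic, 1 atm) at B3LYP-D3(BJ)/def2-SVP in the gas phase raises the barrier, counted from the separated molecules, by 15.9 kcal/mol. With the soft vibrations damped and the standard state changed, we arrive at a barrier in free energy (low modes after Grimme, 1 M) above the separated molecules at ωB97M-V/def2-TZVP//B3LYP-D3(BJ)/def2-SVP in the gas phase that comes to 23.1 kcal/mol.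

Last, from where do we count? The two partners can form a complex, and from that zero the same saddle point shows a barrier in electronic energy above the complex of the two partners at ωB97M-V/def2-TZVP//B3LYP-D3(BJ)/def2-SVP in the gas phase that comes to 18.3 kcal/mol.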